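Trust nothing yet but the drawing. The step as drawn is `C[C:9]#[N+:8][C-:7](c1cccc(F)c1)[CH:1]=[CH2:3]>>C[C:9]1=[N:8][C:7](c2cccc(F)c2)=[CH:1][CH2:3]1`. On the left, C7 carries a fluorophenyl ring, with the fluorine meta to C7, and a vinyl group made of C1 and C3. C7 is also bonded to N8, and N8 is bonded to C9 by a triple bond. C9 carries a methyl group. C3 is the methylene end of the vinyl group, and C1 bears one hydrogen. N8 has the formal plus charge and C7 the formal minus charge. Read along the chain, the atoms run C9, N8, C7, C1, C3: five atoms, with a methyl group on one terminus and two hydrogens on the other.

As drawn, from left to right, this step is a 1,5-electrocyclisation of a C-vinyl nitrile ylide.

On the right, one bond has formed: C9-C3 closes a ring. The molecule on the right holds a five-membered ring. C1-C3 drops to a single bond. C7-C1 rises to a double bond. C9-N8 is drawn triple on the left and double on the right. C7-N8 is drawn single on both sides. The right-hand structure carries no formal charge. The fluorophenyl ring stays on C7, and the methyl group stays on C9.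

The drawings carry no energy. The calculation must speak from here on. Throughout, energies are given in electronic energy at B3LYP-D3(BJ)/def2-SVP in the gas phase, unless something else is named, and a barrier is counted from the minimum at the reactant end of the path. In the same way, charges are IAO charges and bond orders are Wiberg bond orders in the IAO basis.

Where on the path does the transition state lie? The transition state comes at 32% of the stretch of the path in which the bonds change. How high does that transition state stand? The calculation has a barrier in electronic energy above the minimum at the reactant end of the path at B3LYP-D3(BJ)/def2-SVP in the gas phase that comes to 11.5 kcal/mol. Beside that value stands a barrier in electronic energy above the minimum at the reactant end of the path at ωB97M-V/def2-TZVP//B3LYP-D3(BJ)/def2-SVP in the gas phase that comes to 9.0 kcal/mol. How far has the bond change come at the transition state? Judged by how far the bond change has come at the transition state, 24% (under 40% early, over 60% late), the transition state is early; the per cent of the stretch says where it lies on the way, which is another measure. The path runs in one stage.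

C9-C3 is the bond to watch: how long is it beyond the transition state, and where is the energy there? 49% into the stretch of the path in which the bonds change, the electronic energy at B3LYP-D3(BJ)/def2-SVP in the gas phase stands at 8.6 kcal/mol above the minimum at the reactant end of the path; C9-C3 is 2.23 Å long (bond order 0.51). At what point is C9-C3 half changed? C9-C3 is half changed at 51% of the stretch of the path in which the bonds change. And how long is C9-C3 toward the close of the stretch? 95% into the stretch of the path in which the bonds change, the electronic energy at B3LYP-D3(BJ)/def2-SVP in the gas phase stands at 28.1 kcal/mol below the minimum at the reactant end of the path; C9-C3 is 1.70 Å long (bond order 0.94).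

The point at 95% of that stretch is not the path's end: its energy stands 14.8 kcal/mol above the minimum at the product end of the path. The step shows a reaction energy of -42.9 kcal/mol in electronic energy between the minima at the two ends of the path at B3LYP-D3(BJ)/def2-SVP in the gas phase. On the same geometries the more reliable ωB97M-V/def2-TZVP gives this step a reaction energy of -52.1 kcal/mol.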